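The task is to follow the step `CC[c:1]1nc[cH:9][n:7][n:2]1.c1coc(C[C:4]#[CH:8])n1>>CC[c:1]1nc[cH:9][c:4](Cc2ncco2)[cH:8]1.[N:7]#[N:2]` along its path and to state which bonds change, where the transition state lies and how high the barrier is. The answer starts from the structures. The six-membered ring of `CC[c:1]1nc[cH:9][n:7][n:2]1` holds three nitrogen atoms: N2 and N7 are neighbours, and a third nitrogen, without a label, stands between C1 and an unlabelled ring carbon. C1 bears the ethyl group and is bonded to N2, while C9 bears a hydrogen and is bonded to N7. In the alkyne `[CH:8]#[C:4]Cc1ncco1`, C8 is the terminal carbon and bears a hydrogen; C4 bears the methylene group, which links it to the carbon between oxygen and nitrogen of the oxazole ring. Comparing the two sides, C1-C8 and C9-C4 form, C1-N2 and N7-C9 break, and N2 and N7 leave as dinitrogen. The new six-membered ring holds C1, C8, C4 and C9 with the unlabelled nitrogen and carbon; the ethyl group stays on C1, the methylene group stays on C4, and C8 stands between them.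

As drawn, from left to right, this step is a Diels-Alder reaction of a triazine or pyridazine with an alkyne in which dinitrogen leaves in the same kinetic step. From the saddle point the path followed at this level leads down to the aromatic ring and dinitrogen; at the bicyclic adduct's geometry, far below the saddle point, it crosses a nearly flat shelf, falling only a little, without stopping at a minimum: on this path cycloaddition and loss of dinitrogen are one step.

Turning to the calculation, here the level is B3LYP-D3(BJ)/def2-SVP in the gas phase, energies are told in electronic energy and a barrier is measured from the complex of the two partners, save where something else is named, and by bond order is meant the Wiberg bond order in the IAO basis. The atoms to look at on the path are C1, C8, C9 and C4, and at 1% of the stretch of the path in which the bonds change, the electronic energy at B3LYP-D3(BJ)/def2-SVP in the gas phase is 15.7 kcal/mol above the complex of the two partners, with C1-C8 at 2.44 Å (bond order 0.09), C9-C4 at 2.55 Å (0.08), C1-N2 at 1.35 Å (1.36), N7-C9 at 1.34 Å (1.43).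

Where does the transition state lie? The transition state comes at 15% of the stretch of the path in which the bonds change. How high is the climb to it? The calculation gives a barrier that comes to 24.9 kcal/mol in electronic energy above the complex of the two partners at B3LYP-D3(BJ)/def2-SVP in the gas phase. Beside it stands a barrier that comes to 27.1 kcal/mol in electronic energy above the complex of the two partners at ωB97M-V/def2-TZVP//B3LYP-D3(BJ)/def2-SVP in the gas phase. How far have the four bonds got at this saddle point? At the transition state the four forming and breaking bonds stand, on average, at 20% of their change in bond order; under 40% counts as early and over 60% as late, so it is early; the per cent of the stretch measures something else, the place on the way.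

Do C1-C8 and C9-C4 change together or one after the other? Along the path C1-C8 and C9-C4 change together. And how do C1-N2 and N7-C9 stand against the two new bonds along the path? Along the path C1-N2 lags behind C1-C8, and along the path N7-C9 lags behind C9-C4. The path runs in two stages through a single transition state, with no minimum between them.

Looking once more at C1-C8, C9-C4, C1-N2 and N7-C9, at 100% of the stretch of the path in which the bonds change, the electronic energy at B3LYP-D3(BJ)/def2-SVP in the gas phase is 67.8 kcal/mol below the complex of the two partners, with C1-C8 at 1.42 Å (bond order 1.31), C9-C4 at 1.41 Å (1.32), C1-N2 at 2.37 Å (0.07), N7-C9 at 2.40 Å (0.07). From the point at 100% of that stretch the energy has 27.4 kcal/mol yet to fall to the minimum at the product end of the path. The step has a reaction energy of -95.2 kcal/mol in electronic energy between the minima at the two ends of the path at B3LYP-D3(BJ)/def2-SVP in the gas phase.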